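`O=[S@@:7]1[O:8][CH2:9][CH:3]=[CH:5][C@@H:4]1c1c(F)c(F)c(F)c(F)c1F`

Student: Which bonds have to be made and broken in this sulfur ring, and how far apart do its barriers lie between two kinds of calculation?

Tutor: Two bonds have to break, C4-S7 and C9-O8, in `O=[S@@:7]1[O:8][CH2:9][CH:3]=[CH:5][C@@H:4]1c1c(F)c(F)c(F)c(F)c1F>>O=[S:7]=[O:8].Fc1c(F)c(F)c(/[CH:4]=[CH:5]\[CH:3]=[CH2:9])c(F)c1F`. As drawn, from left to right, this step is a retro-hetero-Diels-Alder loss of sulfur dioxide from a sultine to a diene. Start with the reactant. It holds a six-membered ring, and going round it you meet S7, O8, C9, C3, C5 and C4. S7 has two ring neighbours, O8 and C4, and carries an exocyclic oxo oxygen as well. O8 is singly bonded to S7 and to C9, a methylene carbon with two hydrogens. C3 and C5 each bear one hydrogen, and the double bond between them is the one carbon-carbon double bond of the ring. C4 bears one hydrogen and the pentafluorophenyl group, the only substituent on a ring carbon. As drawn, S7 and C4 are both stereocentres.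

No bond forms between atoms that were unbonded in the reactant. What is made is bond order along the existing framework. O8-S7 rises to a double bond, and S7 departs with its two oxygens as sulfur dioxide. In the carbon chain, C4-C5 rises to a double bond, C3-C9 rises to a double bond, and C5-C3 drops to a single bond. The new diene has C9 as a terminal methylene, and C4 bears one hydrogen and the pentafluorophenyl group, drawn cis to C3 across C4-C5. At the saddle point the reacting atoms form a ring of six atoms, and the shape is exo.

Gas phase, electronic energies, barriers from the reactant at its lowest located minimum; the geometries come from B3LYP-D3(BJ)/def2-SVP. This step's barrier reads 19.2 kcal/mol at B3LYP-D3(BJ)/def2-SVP and 17.6 kcal/mol at B3LYP-D3(BJ)/def2-TZVP, a move by -1.6 kcal/mol. Among the 82 steps of its class computed alike the median move is -4.6 kcal/mol; between -5.3 kcal/mol and -3.2 kcal/mol lie eight of ten: this step lies over the upper end of that span. The barrier at B3LYP-D3(BJ)/def2-SVP with the class's median added came within 1.4 kcal/mol of the barrier at B3LYP-D3(BJ)/def2-TZVP in eight of ten or more of these steps: allow for as much on a next step of the class. On this step itself 19.2 kcal/mol with the median added gives 14.6 kcal/mol, 3.0 kcal/mol from the 17.6 kcal/mol at B3LYP-D3(BJ)/def2-TZVP: outside that allowance; with nothing added the two barriers lie 1.6 kcal/mol apart; this step is one of the 82 steps counted. On the same geometries the more reliable ωB97M-V/def2-TZVP gives this step a barrier of 29.3 kcal/mol.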